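What could a forecast made from the structures alone say about this hydrogen shift, and how far off was it once the calculation was done?

Start with what the forecaster could see and what it could not. It had the structures, the bonds that change, the level, the medium and the question; it had no number from the calculation. Here is the step as it was drawn: `C/C=C/[CH:8]=[CH:4]\[CH:6]=[C:1](\F)[CH3:2]>>C/C=C/[CH2:8]/[CH:4]=[CH:6]\[C:1](F)=[CH2:2]`.

The step drawn here, read from left to right, is a [1,5]-sigmatropic hydrogen shift.

Let us read the drawing together, slowly. In the reactant, a methyl carbon, C2, carries the hydrogen H2 and is joined to C1, which also bears the fluorine. From C1 the chain runs on through C6 and C4 to C8, with one double bond between C1 and C6 and another between C4 and C8. A propenyl group stands on C8. In the product, H2 has moved to C8, and C2 has become a methylene end. So H2-C8 forms and H2-C2 breaks. C2-C1 rises to a double bond, and so does C6-C4. C1-C6 drops to a single bond, and C4-C8 does the same.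

Now follow the forecaster's line of thought. The forecaster reasoned that the hydrogen would move in one concerted passage from C2 to C8. The forecaster pictured H2 roughly midway between those two carbons at the top of the path. The forecaster expected a central transition state. Both partial bonds should be stretched beyond a normal carbon-hydrogen bond. The forecaster judged that H2-C2 would be slightly the shorter of the two. It reasoned that neither the inductive pull of the fluorine nor its donation into the alkene should change the breaking bond dramatically.

For the height of the path, the forecaster argued that a carbon-hydrogen bond must be partly broken at the top. It thought that the fluorine on C1 and the propenyl group on C8 should help marginally by stabilizing the delocalized transition state. The forecaster concluded with one figure for the barrier and one length for each partial bond.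

Now we can turn to the calculation, beginning with the saddle point itself. The optimised transition state has a single imaginary frequency of 1487i cm-1, and the path has a single stage. Look at what that vibration does to the hydrogen. H2-C2 makes up 50% of the stretching of the two forming and breaking bonds in the imaginary mode, and H2-C8 makes up 50% of the stretching of the two forming and breaking bonds in the imaginary mode.

Next come the lengths, beginning with the bond that goes. The calculation has H2-C2 at 1.10 Å at the reactant end of the path, and the saddle point shows H2-C2 at 1.45 Å at the transition state. The forecast of 1.40 Å for H2-C2 was 0.05 Å too short, which counts as a hit.

Then take the new bond from its finished form. The calculation has H2-C8 at 1.11 Å at the product end of the path, and the saddle point shows H2-C8 at 1.46 Å at the transition state. The forecast of 1.43 Å for H2-C8 was 0.03 Å too short, which counts as a hit.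

Lengths are one measure, and bond orders are another, so we need a word on terms: the charges are IAO charges and the bond orders are of Wiberg's kind, in the IAO basis, at B3LYP-D3(BJ)/def2-SVP. The two partial bonds to the hydrogen carry an H2-C2 bond order of 0.45 at the transition state and an H2-C8 bond order of 0.44. The carbon chain has a C2-C1 bond order of 1.40 and a C6-C4 bond order of 1.54. Beside them stand a C1-C6 bond order of 1.33 and a C4-C8 bond order of 1.29.

Set those values against the two ends of the path. H2-C2 stands at 52% of its change in bond order, and H2-C8 stands at 47% of its change in bond order. On average the two forming and breaking bonds stand at 50% of their change in bond order, with a synchronicity of 0.95 at the transition state. Along the path H2-C2 and H2-C8 change together. The blind forecast that the transition state would be central holds: the saddle point is central.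

The charges are worth a glance as well, atom by atom. The migrating hydrogen has a charge of 0.16 e on H2 at the reactant end of the path, against a charge of 0.15 e on H2 at the transition state. The carbon that gives it up has a charge of -0.41 e on C2 at the reactant end of the path, against a charge of -0.39 e on C2 at the transition state. The carbon that receives it has a charge of -0.15 e on C8 at the reactant end of the path, against a charge of -0.23 e on C8 at the transition state.

That leaves the energies, and they need their terms too: energies are given in enthalpy at ωB97X-D/def2-SVP//B3LYP-D3(BJ)/def2-SVP in the gas phase, unless something else is named, and a barrier is counted from the reactant at its lowest located minimum. The two ends of the step are separated by a reaction energy in enthalpy between the separate, relaxed molecules of the two sides at ωB97X-D/def2-SVP//B3LYP-D3(BJ)/def2-SVP in the gas phase that comes to 9.0 kcal/mol. For the climb itself, the calculation gives a barrier in enthalpy above the reactant at its lowest located minimum at ωB97X-D/def2-SVP//B3LYP-D3(BJ)/def2-SVP in the gas phase that comes to 40.4 kcal/mol. The blind forecast of 36.0 kcal/mol for the barrier in enthalpy above the reactant at its lowest located minimum at ωB97X-D/def2-SVP//B3LYP-D3(BJ)/def2-SVP in the gas phase was 4.4 kcal/mol too low.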